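`CC(=O)[CH:6]=[N+:1]=[N-:8].C[C:2]#[C:9]C1CCCC1`

All right, let us begin with the one position that changes here, the group on C9 of the alkyne. We try five groups there: cyclopentyl in `C[C:2]#[C:9]C1CCCC1`, (methoxycarbonyl)methyl in `C[C:2]#[C:9]CC(=O)OC`, benzyl in `C[C:2]#[C:9]Cc1ccccc1`, tert-butyl in `C[C:2]#[C:9]C(C)(C)C` and isopropyl in `C[C:2]#[C:9]C(C)C`. The other end of the triple bond, C2, carries a methyl group in every member, and the partner in every member is the diazo ketone `CC(=O)C=[N+]=[N-]`.

Let us draw one case in full, with its labels: `CC(=O)[CH:6]=[N+:1]=[N-:8].C[C:2]#[C:9]C1CCCC1>>CC(=O)[C@H:6]1[N:1]=[N:8][C:2](C)=[C:9]1C1CCCC1`. Follow the atoms around the board. C6 is the diazo carbon, bearing the acetyl group and one hydrogen; N1 is the central nitrogen and N8 the terminal one. Two bonds form, C6-C9 and N8-C2, and the reacting atoms close a ring of five atoms: C6, N1, N8, C2 and C9. C6-N1 drops to a single bond, and C9-C2 is drawn as a double bond in the product, where the alkyne has a triple bond. All five members share this drawing.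

What differs stands directly on a reacting atom: the varied group is bonded to C9, the carbon that takes the new bond from C6. In the product, that group stands on the ring carbon bonded to C6, the carbon with the acetyl group.

We can sort the groups by the atom that joins them to C9. Benzyl and (methoxycarbonyl)methyl are joined through a methylene carbon, which bears the phenyl ring or the ester group. Cyclopentyl and isopropyl are joined through a carbon that bears one hydrogen and two other carbons. The tert-butyl group is joined through a carbon that bears three methyl groups and no hydrogen. That makes three kinds of attachment on one reacting carbon.

How high is the barrier for each group? Does anything else change along with it? And where do the two forming bonds stand at the saddle point?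

First, the ground rules: the setting, unless another is named: electronic energy, ωB97M-V/def2-TZVP//B3LYP-D3(BJ)/def2-SVP, the gas phase, with a barrier measured from the complex of the two partners. Two of the groups go side by side on the board: the barrier in electronic energy above the complex of the two partners at ωB97M-V/def2-TZVP//B3LYP-D3(BJ)/def2-SVP in the gas phase for the cyclopentyl member, 25.4 kcal/mol, and that for the (methoxycarbonyl)methyl member, 25.6 kcal/mol, are about the same. Here is the next pair: the barrier in electronic energy above the complex of the two partners at ωB97M-V/def2-TZVP//B3LYP-D3(BJ)/def2-SVP in the gas phase for the benzyl member, 26.7 kcal/mol, and that for the tert-butyl member, 26.3 kcal/mol, are about the same. That leaves one group, for which the calculation gives a barrier of 25.5 kcal/mol in electronic energy above the complex of the two partners at ωB97M-V/def2-TZVP//B3LYP-D3(BJ)/def2-SVP in the gas phase for the isopropyl member. Across the five groups the calculation finds a range of 1.3 kcal/mol between the lowest and the highest value of the barrier in electronic energy above the complex of the two partners at ωB97M-V/def2-TZVP//B3LYP-D3(BJ)/def2-SVP in the gas phase in the series.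

Now the reaction energy. Each member ends in a ring of the same drawn kind, with its varied group on C9, and we ask how much energy separates the two ends of each path. In rising order of the reaction energy in electronic energy between the minima at the two ends of the path at ωB97M-V/def2-TZVP//B3LYP-D3(BJ)/def2-SVP in the gas phase: the (methoxycarbonyl)methyl member, -44.5 kcal/mol; the benzyl member, -42.7 kcal/mol, and the isopropyl member, -42.5 kcal/mol, and the cyclopentyl member, -42.3 kcal/mol, and the tert-butyl member, -41.7 kcal/mol, about the same.

Next we turn to the saddle point itself. One more convention for the board: by bond order is meant the Wiberg bond order in the IAO basis, by charge the IAO charge, at B3LYP-D3(BJ)/def2-SVP. How far has the reaction come when it crosses the saddle point? The transition state is early in all five members.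

How long are the two forming bonds there, C6-C9 and N8-C2? The optimised structures have lengths of 2.29 Å for C6-C9 and 2.20 Å for N8-C2 at the transition state of the cyclopentyl member, beside lengths of 2.25 Å for C6-C9 and 2.23 Å for N8-C2 at the transition state of the (methoxycarbonyl)methyl member. On the next line of the board we write lengths of 2.27 Å for C6-C9 and 2.21 Å for N8-C2 at the transition state of the benzyl member, beside lengths of 2.33 Å for C6-C9 and 2.19 Å for N8-C2 at the transition state of the tert-butyl member. One group remains, and for it the calculation has lengths of 2.28 Å for C6-C9 and 2.21 Å for N8-C2 at the transition state of the isopropyl member. C6-C9 and N8-C2 are about equally far along at the transition state of the isopropyl member.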